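Question: which bonds change in the step `[H]/[N:4]=[CH:3]/C[C:2](C)([OH:9])[CH:5](C)O>>C[CH:5](O)[CH:3](C[C:2](C)=[O:9])[NH2:4]`, in which one molecule rearranges, and what barrier does its saddle point carry?

As drawn, the reactant `[H]/[N:4]=[CH:3]/C[C:2](C)([OH:9])[CH:5](C)O` carries a methyl group and the hydroxyl group O9-H9 on C2; C2 is joined to C5, which bears a hydrogen, a methyl group and a second hydroxyl group, and a methylene group links C2 to C3, the carbon of the double bond to N4, on which one hydrogen sits. In this step a carbon-carbon bond forms, a hydrogen-nitrogen bond forms, a carbon-carbon bond breaks, a hydrogen-oxygen bond breaks, a carbon-oxygen single bond becomes a double bond and a carbon-nitrogen double bond becomes a single bond; the steps of its class, steps that start from one molecule, taken from a public data set and computed anew, all share this pattern of bonds between the same elements. In the steps of one class the same bonds change and the same ones share an atom; the members have at most 10 non-hydrogen atoms.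

Read across the arrow, C5 shifts from C2 to C3: C5-C2 breaks and C5-C3 forms. H9 shifts from O9 to N4 in the same step: O9-H9 breaks and N4-H9 forms. C2-O9 rises to a double bond and C3-N4 drops to a single bond. The reacting atoms at the saddle point, C2, O9, H9, N4, C3 and C5, form a ring of six atoms. New in the product `C[C:2](=[O:9])C[CH:3]([NH2:4])[CH:5](C)O` are a ketone at C2, whose carbonyl oxygen is O9, and an amino group at C3, where N4 bears the former H9 beside its other hydrogen; C3 now also bears C5.

Measured from the minimum at the reactant end of the path, the two barriers share one level, B3LYP-D3(BJ)/def2-SVP in the gas phase, which also gave geometries and harmonic frequencies; in this class one molecule passes through the saddle point. The energy that vibrations keep at absolute zero, the zero-point energy, differs between starting point and saddle point: that difference is added to the electronic barrier. This step has an electronic barrier of 58.4 kcal/mol; with zero-point energy it stands at 55.8 kcal/mol: a correction of -2.6 kcal/mol. 30 steps of the class are counted: their median correction is -3.0 kcal/mol, and four of five run from -4.1 kcal/mol to -2.1 kcal/mol; this step's correction lies inside that range. With 3.0 kcal/mol taken off, the electronic barrier met the barrier with zero-point energy within 1.1 kcal/mol in at least four of five counted steps; the same serves for a further step of the class. Here: 58.4 kcal/mol less 3.0 kcal/mol leaves 55.4 kcal/mol, against 55.8 kcal/mol computed: 0.4 kcal/mol apart, inside the margin.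

How often such an estimate holds was counted on some computed cases of the class; for further cases it may hold less often.

B3LYP-D3(BJ)/def2-SVP puts this step's electronic barrier too low: on the same geometries ωB97M-V/def2-TZVP gives 66.7 kcal/mol.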